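Given `C[CH:7]([OH:4])[CH2:9]C[CH:3]=[O:8]>>C1[CH:3]([OH:8])[CH2:9]1.C[CH:7]=[O:4]`, with C3-C9 and O8-H4 to be made and C9-C7 and O4-H4 to be broken, how high is the barrier of this step, and what do I allow for on the next one of its kind?

A carbon-carbon bond forms, a hydrogen-oxygen bond forms, a carbon-carbon bond breaks, a hydrogen-oxygen bond breaks, a carbon-oxygen single bond becomes a double bond and a carbon-oxygen double bond becomes a single bond: this pattern the step shares with the other members of its class, steps that start from one molecule, all from two public data sets, all recomputed alike. Of a structure only the changing bonds, and which of them have an atom in common, decide on membership; 10 non-hydrogen atoms is the largest member's size.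

The reactant, `C[CH:7]([OH:4])[CH2:9]C[CH:3]=[O:8]`, is an open chain of five carbons, with an aldehyde at one end and a secondary alcohol on the carbon next to the other end. C7 is the alcohol carbon: it bears a methyl group, a hydrogen and the hydroxyl group O4-H4, and its fourth bond goes to the methylene carbon C9. An unlabelled methylene group links C9 to C3. C3 is the aldehyde carbon, with one hydrogen and a double bond to O8. Cleavage of C9-C7 cuts the chain in two, and the new bond C3-C9 joins C9 to the aldehyde carbon. H4 leaves O4 and lands on O8, C7-O4 rises to a double bond, and C3-O8 drops to a single bond. At the saddle point the reacting atoms form a ring of six atoms. The new ring in `[OH:8][CH:3]1C[CH2:9]1`, cyclopropanol, has three carbons, and C3 now bears the hydroxyl group O8-H4. The other product, `C[CH:7]=[O:4]`, is acetaldehyde, with C7 now an aldehyde carbon.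

Gas phase, electronic energies, barriers from the minimum at the reactant end of the path; the geometries come from B3LYP-D3(BJ)/def2-SVP. At B3LYP-D3(BJ)/def2-SVP this step's barrier is 61.4 kcal/mol, at ωB97M-V/def2-TZVP 63.7 kcal/mol: a move by +2.3 kcal/mol. Eight of ten of the 178 steps of its class computed alike show a move between +1.9 kcal/mol and +7.0 kcal/mol, with a median of +4.3 kcal/mol: this step lies inside that span. What to allow for on a next step of this class computed alike: 2.7 kcal/mol around the barrier at B3LYP-D3(BJ)/def2-SVP with the class's median added, as in eight of ten or more of these steps. This step's own two misses: 2.3 kcal/mol with nothing added, 2.0 kcal/mol with the median added (65.7 kcal/mol against 63.7 kcal/mol); the second is within the allowance. This step belongs to the 178 steps counted.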